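`C[C@@:6]12[CH:1]=[CH:7][C@@H:8]([O:11][C:5]1=O)[CH:4]=[C:3]2C(F)(F)F>>C[c:6]1[cH:1][cH:7][cH:8][cH:4][c:3]1C(F)(F)F.O=[C:5]=[O:11]`

`C[C@:6]12[CH:1]=[CH:7][C@H:8]([O:11][C:5]1=O)[CH:4]=[C:3]2CO>>C[c:6]1[cH:1][cH:7][cH:8][cH:4][c:3]1CO.O=[C:5]=[O:11]`

The two reactions drawn here belong to one class: read from left to right, each is a retro-Diels-Alder loss of carbon dioxide from the bicyclic adduct of a 2-pyrone and an alkyne.

The trifluoromethyl member and the hydroxymethyl member differ at one spot: C3 carries a trifluoromethyl group in one and a hydroxymethyl group in the other. The rest of the connectivity is common to both, and one description serves for the pair. Each molecule is a bridged bicycle with two bridgehead carbons. C6 is the bridgehead with the methyl group, and C8 is the one with a hydrogen. Three bridges join them. One runs through C1 and C7, which share a double bond. One runs through C3 and C4, which also share a double bond. The third is a lactone bridge: the carbonyl carbon C5 is bonded to C6 and to O11, and O11 is bonded to C8. Read from left to right, both reactions break the same two bonds, C6-C5 and C8-O11, and neither drawing has a new bond between separate atoms. The changed group stands on C3, an atom outside both breaking bonds, but directly bonded to C6, which is an end of C6-C5. The group is therefore next to a bond-breaking atom. The products are carbon dioxide, made of C5, O11 and the carbonyl oxygen, and a benzene ring built from C1, C7, C8, C4, C3 and C6, with the methyl group and the changed group on neighbouring carbons.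

The barriers are given in electronic energy, in the gas phase; the two barriers have the same kind of zero: the reactant at its lowest located minimum; no structure is optimised anew for either level: the geometries are those of B3LYP-D3(BJ)/def2-SVP; gaps of 1.0 kcal/mol or less are left uncalled.

For the trifluoromethyl member the barrier at B3LYP/def2-SVP is 15.3 kcal/mol, for the hydroxymethyl member it is 14.2 kcal/mol; between the two lies a gap of 1.1 kcal/mol, the hydroxymethyl member being the lower.

At B3LYP-D3(BJ)/def2-SVP one finds a barrier of 14.9 kcal/mol for the trifluoromethyl member and of 14.0 kcal/mol for the hydroxymethyl member; the gap, 0.9 kcal/mol, is too close to call.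

From B3LYP/def2-SVP to B3LYP-D3(BJ)/def2-SVP the trifluoromethyl member's barrier moves by -0.4 kcal/mol and the hydroxymethyl member's by -0.2 kcal/mol; with its sign, as the hydroxymethyl member's barrier less the trifluoromethyl member's, the gap reads -1.1 kcal/mol and then -0.9 kcal/mol: a move of 0.2 kcal/mol.

With 329 pairs of 247 reactions of this class counted, the median size of a barrier's move is 0.3 kcal/mol, that of a gap's move 0.1 kcal/mol; 0.3 kcal/mol or less is the move of eight gaps in ten; 126 of the pairs have a gap that is called at B3LYP/def2-SVP: at B3LYP-D3(BJ)/def2-SVP the order is kept in 116 of these, turned round in none and too close to call in 10; the class's count takes in this pair too.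

As for a further pair of this class, carry the gap over from B3LYP/def2-SVP to B3LYP-D3(BJ)/def2-SVP unchanged and allow 0.3 kcal/mol, which covers eight cases of ten; a single barrier is another matter: its median move, 0.3 kcal/mol, is at least twice the gap's, 0.1 kcal/mol; these numbers are on the change of level alone, not on how true either level is.

For this pair the gap's move is 0.2 kcal/mol: within the 0.3 kcal/mol that covers eight cases of ten; the pair's order, called at B3LYP/def2-SVP, comes too close to call at B3LYP-D3(BJ)/def2-SVP.

How often such an estimate holds was counted on some computed cases of the class; for further cases it may hold less often.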